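Read from the structures in `C[C:9](=[CH2:2])[CH-:7][N+:8]#[C:1]c1ccco1>>C[C:9]1=[CH:7][N:8]=[C:1](c2ccco2)[CH2:2]1`, the reacting atoms carry these groups: C1 bears a furan ring, attached through the ring carbon next to the ring oxygen, and C9 bears a methyl group. C2 is a terminal methylene group with two hydrogens, and C7 carries one hydrogen. As drawn, from left to right, this step is a 1,5-electrocyclisation of a C-vinyl nitrile ylide. The reactant `[CH2:2]=[C:9](C)[CH-:7][N+:8]#[C:1]c1ccco1` is an open chain running from C2 through C9, C7 and N8 to C1, with a formal positive charge on N8 and a formal negative charge on C7. C2 and C9 are joined by a double bond in this chain, and N8 and C1 by a triple bond. The product `C[C:9]1=[CH:7][N:8]=[C:1](c2ccco2)[CH2:2]1` is a five-membered ring of four carbons and one nitrogen, and it bears no formal charge. One bond is new on the product side: C1-C2 forms, and it joins the two ends of the chain. The drawing shows no bond that breaks. C9-C2 drops to a single bond, and C7-C9 rises to a double bond. The triple bond at N8 is drawn as a double bond in the product. C2 is the one ring atom with two hydrogens, and it stands between the carbon with the furan ring and the carbon with the methyl group. Both reaction energies are differences between the reactant and the product, each at its lowest located minimum, product side less reactant side; the level is B3LYP-D3(BJ)/def2-SVP in the gas phase, for geometries and harmonic frequencies too; in this class one molecule becomes another; 298.15 K, every species an ideal gas at 1 atm. A correction of +3.5 kcal/mol leads from this step's reaction energy of -42.4 kcal/mol in electronic energy to -38.9 kcal/mol in free energy. This correction is made of +1.0 kcal/mol in zero-point energy and thermal enthalpy and +2.5 kcal/mol in the entropy term. Over all 14,077 computed steps in which one molecule becomes another, whatever their class, none larger than 26 non-hydrogen atoms, the middle one of the corrections is 0.0 kcal/mol; four in five stay between -1.7 kcal/mol and +2.8 kcal/mol; without a class to go by, the estimate is the electronic reaction energy itself, give or take 2.8 kcal/mol. Among 99 counted steps of this class the median correction is +3.4 kcal/mol; +2.6 kcal/mol to +4.0 kcal/mol holds four in five; this step lies inside that range. Knowing the class sharpens the estimate: add 3.4 kcal/mol to the electronic reaction energy of a further step to reach the one in free energy, margin 0.8 kcal/mol (how far that range reaches from its median); what the margin covers is the correction's spread, not the error of a reaction energy. Worked on this step, the rule by the count of molecules keeps -42.4 kcal/mol; computed: -38.9 kcal/mol; 3.5 kcal/mol apart, outside the count's margin of 2.8 kcal/mol. With the class known, -42.4 kcal/mol plus 3.4 kcal/mol comes to -39.0 kcal/mol, which leaves 0.1 kcal/mol to the computed -38.9 kcal/mol, inside the class's margin of 0.8 kcal/mol; the nearer estimate is the class's. This step's electronic reaction energy is better taken from ωB97M-V/def2-TZVP, which on the same geometries gives -49.5 kcal/mol.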